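Let us begin with what our forecaster could see, and what it could not. It saw the two structures, the bonds that change, the level and the medium; it saw no number from the calculation. You are in the same seat now, so here is the step as drawn: `O=[C:7]=[C:9]=[CH:3]O>>[H]/[O+]=[C-:3]/[CH:9]=[C:7]=O`.

What can you read off? In the reactant, three carbons stand in a row joined by double bonds: C3, C9 and C7, with a terminal oxygen doubly bonded to C7. C3 also bears the hydroxyl group and H3. In the product, the former H3 sits on C9. The oxygen on C3 is drawn with a formal positive charge, and C3 with a formal negative charge. C9-H3 forms, C3-H3 breaks, C3-C9 drops to a single bond, and the bond from C3 to its oxygen rises to a double bond. C7-C9 is drawn double on both sides. At the transition state, C3, C9 and H3 form a ring of three atoms.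

How would you get from these drawings to a barrier? The forecaster reasoned that H3 would move out of a closed-shell cumulene into a carbene at C3. It reasoned that such a shift would be strongly uphill. The barrier should then carry the whole of that climb plus the cost of the bridging arrangement. And the transition state? The forecaster argued that so uphill a step should give a late transition state that would look like the product. It expected H3 to be largely detached from C3. It expected the hydrogen to bridge the two carbons unevenly, closer to C9 than to C3. C3-H3 would be clearly stretched, and C9-H3 should already be close to a typical length.

Now you turn to the calculation. What follows is electronic energy at ωB97M-V/def2-TZVP on geometries from B3LYP-D3(BJ)/def2-SVP in the gas phase wherever nothing else is named, with each barrier counted from the minimum at the reactant end of the path. How far apart do the two ends of the path lie? Here the calculation has an 18.3 kcal/mol reaction energy in electronic energy between the minima at the two ends of the path at ωB97M-V/def2-TZVP//B3LYP-D3(BJ)/def2-SVP in the gas phase. And how high is the barrier? With the saddle point and the minima on both sides kept as optimised at B3LYP-D3(BJ)/def2-SVP, the barrier in electronic energy above the minimum at the reactant end of the path in the gas phase comes to 73.7 kcal/mol at B3LYP-D3(BJ)/def2-SVP, 74.8 kcal/mol at M06-2X/def2-TZVP and 73.5 kcal/mol at ωB97M-V/def2-TZVP. The blind forecast of 58.0 kcal/mol for the barrier in electronic energy above the minimum at the reactant end of the path at ωB97M-V/def2-TZVP//B3LYP-D3(BJ)/def2-SVP in the gas phase was 15.5 kcal/mol too low.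

Next comes the hydrogen on its way between the two carbons. On the forming side you find C9-H3 at 1.09 Å at the product end of the path and C9-H3 at 1.28 Å at the transition state. The forecast of 1.27 Å for C9-H3 was 0.01 Å too short, which counts as a hit. The breaking side runs from C3-H3 at 1.10 Å at the reactant end of the path to C3-H3 at 1.36 Å at the transition state. The forecast of 1.42 Å for C3-H3 was 0.06 Å too long, which counts as a hit. What motion takes H3 across? The transition state has a single imaginary frequency of 1695i cm-1, and of the stretching of the two forming and breaking bonds in the imaginary mode, C3-H3 makes up 56%.

What about the electrons? For these, the bond orders are of Wiberg's kind, in the IAO basis and the charges are IAO charges, at B3LYP-D3(BJ)/def2-SVP. Start with the charges on the three atoms of the ring. The reactant end has C3 with a charge of 0.16 e at the reactant end of the path, H3 with a charge of 0.13 e and C9 with a charge of -0.35 e. The optimised structure of the transition state has C3 with a charge of -0.04 e at the transition state, H3 with a charge of 0.30 e and C9 with a charge of -0.38 e.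

The bonds come next. Along the path the bonds change in one stage. Around the migrating hydrogen you have C9-H3 with a bond order of 0.44 at the transition state and C3-H3 with a bond order of 0.40. Along the carbon chain you have C3-C9 with a bond order of 1.46 and C7-C9 with a bond order of 1.67. How far have the two bonds to H3 come? C9-H3 has made 48% of its change in bond order, and C3-H3 has made 58% of its change in bond order. On average the two forming and breaking bonds stand at 53% of their change in bond order. The blind forecast that the transition state would be late does not hold: the transition state is central.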